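The bonds that have to be made and broken in this step are named by the atom labels of the reaction `C[C:3](O)([CH3:7])[C:5](C)(C)[C:4](N)=O>>C[C:3](O)=[C:5](C)C.N[C:4](=O)[CH3:7]`. The steps classed with this one are steps that start from one molecule, taken from two public data sets and computed anew; they share one pattern of bonds with it: a carbon-carbon bond forms, two carbon-carbon bonds break and a carbon-carbon single bond becomes a double bond. Membership goes by the changing bonds and by which of them share an atom, not by what else the molecule bears; the largest member has 10 non-hydrogen atoms.

The new bond is C7-C4; C3-C7 and C5-C4 are the two that break, and C3-C5 rises to a double bond. The reactant is a single open-chain primary amide. Its C4 is the amide carbon, bearing an amino group and a doubly bonded oxygen, and its one carbon neighbour is C5. C5 is a quaternary carbon: besides C4 and C3 it carries two methyl groups. C3 is a tertiary alcohol carbon: it bears a hydroxyl group and two methyl groups, and one of these methyl groups is C7, the methyl carbon that takes part in the step. At the saddle point the reacting atoms C3, C5, C4 and C7 form a ring of four atoms. The step gives two molecules from one. One product is an enol, with a hydroxyl group and a methyl group on C3 and two methyl groups on C5 at the new double bond. The other is acetamide, in which C4 now bears C7 as its methyl group.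

B3LYP-D3(BJ)/def2-SVP, gas phase, for energies, geometries and harmonic frequencies alike; in this class one molecule passes through the saddle point, and both barriers count from the minimum at the reactant end of the path. Zero-point energy is what a molecule's vibrations keep at absolute zero; a barrier takes in its change from starting point to saddle point. With zero-point energy the barrier of this step reads 84.8 kcal/mol, in electronic energy 87.6 kcal/mol: they differ by the correction, -2.8 kcal/mol. In the 406 steps counted for this class the median correction is -2.8 kcal/mol, four in five from -3.8 kcal/mol to -2.0 kcal/mol; this step's correction lies inside that range. A margin of 1.0 kcal/mol around the electronic barrier less 2.8 kcal/mol took in at least four in five of these steps: keep it for a further step. On this step the rule predicts 84.8 kcal/mol, the calculation finds 84.8 kcal/mol, 0.0 kcal/mol away, inside the margin.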